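Reading the drawing for what sits around the reacting atoms: `CCSC[C@H](C(=O)O)[OH:9].CC(C)[C:2](=O)[n+:1]1ccc(N2CCCC2)cc1.CC(C)[C:3](=[O:7])[O-:10]>>CCSC[C@H](C(=O)O)[O:9][C:2](=O)C(C)C.CC(C)[C:3](=[O:7])[OH:10].c1c[n:1]ccc1N1CCCC1`. In the substrate, O9 carries H9 and stands on a secondary carbon that also bears the carboxylic acid group and the thioether arm. In the isobutyryl pyrrolidinopyridinium, C2 is a carbonyl carbon with an isopropyl group on one side and the ring nitrogen N1 on the other. N1 has the formal positive charge, and the pyrrolidine ring stands opposite it on the six-membered ring. In the isobutyrate, C3 bears O7 and O10, and O10 has the formal negative charge.

In kind, the step is an acyl transfer from an acyl pyridinium ion to an alcohol, with a carboxylate taking the proton.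

Reading the two sides against each other: O9-C2 forms, H9-O10 forms, C2-N1 breaks and O9-H9 breaks.

What should that cost? The forecaster had the structures, the changing bonds, the method and what was asked, and no number. The forecaster pictured a tight ion pair in the gas phase and reasoned that this stabilised pair would set the reference. It expected the acyl group to bend out of conjugation with the ring at the saddle point. It expected O9 to come in past the isopropyl branch at some cost. The forecaster judged that the pyrrolidino group would make the pyridinium a slightly poorer electrophile and, mistakenly, that the same group would make it a good leaving group; this donor in fact makes the pyridine more basic and less ready to leave.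

And the geometry? The forecaster reasoned that the carboxylate should hold the greater share of H9 at the saddle. It reasoned that O9 would turn nucleophilic only as it lost the proton and that a carboxylate in the gas phase should be a strong base. The forecaster thought C2-N1 weak in the isobutyryl pyrrolidinopyridinium. It expected that bond to be clearly stretched at the saddle point as C2 pyramidalised, though short of broken.

Now the optimised structures. The reactant has C2-N1 at 1.47 Å at the path's start and an O9-H9 distance of 0.99 Å at the path's reactant end. The saddle point has 1.97 Å for O9-C2 and 1.18 Å for H9-O10 and 1.53 Å for C2-N1 and 1.24 Å for O9-H9. The product has O9-C2 of length 1.37 Å at the product end and an H9-O10 distance of 0.98 Å at the product end of the path.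

On the position of the proton, the blind guess of 1.12 Å for H9-O10 in the transition state ended up 0.06 Å too short. The forecast of 1.75 Å for C2-N1 ended up 0.22 Å too long.

Lengths alone leave the bonding open, so bond orders are next. GFN2-xTB provided the Wiberg bond orders. Around O9 the saddle point shows an O9-C2 bond order of 0.31 in the transition structure and an O9-H9 bond order of 0.37. The bonds at O10 and N1 come with an H9-O10 bond order of 0.47 and a C2-N1 bond order of 0.82. Inside the carboxylate, C3 has a C3-O10 bond order of 1.29 and a C3-O7 bond order of 1.66.

How high is it, then?

The origin of both energies and geometries is OrbMol v2, a neural network potential. The potential was fitted to ωB97M-V/def2-TZVPD. Every electronic energy holds a correction from a small network trained on related steps at the potential's target DFT level. For the energies, gas-phase electronic energy is meant, counted from the starting minimum; at the start of the path the molecules form a single complex.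

The computation gives a barrier that comes to 16.8 kcal/mol. The blind forecast of 11.0 kcal/mol for the barrier lay 5.8 kcal/mol too low. The start is one located arrangement of the partners, in one conformer, which need not be the lowest.

For the step as a whole there is a reaction energy of -5.1 kcal/mol from the first minimum to the last, the products staying together as one complex. Zero-point energy is left out of the electronic energies, while a hydrogen moves in this step. The drawing leaves out a hydrogen bond from a hydroxyl hydrogen of the substrate that stays on its atom to O7, present at the start. The path ends with the pyridine off the carbon, and a shallow adduct in between cannot be ruled out at the reference level.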